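`CO[C:1]1=[CH:6][CH2:2][N:7]=[N:5][CH2:9]1`

Let us put the bonds on the board. C2-N7 breaks and C9-N5 breaks, and those are the only two bonds of `CO[C:1]1=[CH:6][CH2:2][N:7]=[N:5][CH2:9]1` that are lost as drawn. Around them the pattern of double bonds moves. C2-C6 rises to a double bond, C1-C9 rises to a double bond, N5-N7 rises to a triple bond, and C6-C1 drops to a single bond. What leaves the six-membered ring is `N#N`, and what stays is the open chain `[CH2:2]=[CH:6][C:1](=[CH2:9])OC`, with the methoxy group still on C1.

That is the whole step as the drawing tells it: one molecule goes in, two come out, and one saddle point lies between them. Now we ask how high that saddle point lies, and right away a second question comes up: high in which kind of energy? One and the same saddle point can carry several numbers. So we fix our convention before we write any of them down: unless something else is named, an energy here is an electronic energy at ωB97M-V/def2-TZVP on geometries from B3LYP-D3(BJ)/def2-SVP in the gas phase, and a barrier is counted from the reactant at its lowest located minimum.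

We begin with the bare value, and the calculation finds a barrier of 16.6 kcal/mol in electronic energy above the reactant at its lowest located minimum at ωB97M-V/def2-TZVP//B3LYP-D3(BJ)/def2-SVP in the gas phase. What does the zero-point energy do to it? Here going from electronic energy to electronic energy with zero-point energy at B3LYP-D3(BJ)/def2-SVP in the gas phase lowers the barrier, counted from the reactant at its lowest located minimum, by 2.0 kcal/mol. With that term included, we write next to the bare value a barrier of 14.6 kcal/mol in electronic energy with zero-point energy above the reactant at its lowest located minimum at ωB97M-V/def2-TZVP//B3LYP-D3(BJ)/def2-SVP in the gas phase.

The next line on the board is the enthalpy, and for our ring going from electronic energy to enthalpy at B3LYP-D3(BJ)/def2-SVP in the gas phase lowers the barrier, counted from the reactant at its lowest located minimum, by 1.8 kcal/mol. The computed result is a barrier of 14.8 kcal/mol in enthalpy above the reactant at its lowest located minimum at ωB97M-V/def2-TZVP//B3LYP-D3(BJ)/def2-SVP in the gas phase.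

Then comes the free energy. In the harmonic treatment the ring opening shows a barrier of 14.5 kcal/mol in free energy (harmonic, 1 atm) above the reactant at its lowest located minimum at ωB97M-V/def2-TZVP//B3LYP-D3(BJ)/def2-SVP in the gas phase. How does the number look when the low modes are handled after Grimme? For that treatment we get a barrier of 14.5 kcal/mol in free energy (low modes after Grimme, 1 atm) above the reactant at its lowest located minimum at ωB97M-V/def2-TZVP//B3LYP-D3(BJ)/def2-SVP in the gas phase.

One choice is left, the standard state. For a dissolved species the standard state of a free energy is a fixed reference concentration of one mole per litre, where a gas is referred to a fixed reference pressure. What does the change of reference do to a step that starts from one molecule? As the final entry for this saddle point, we write down a barrier of 14.5 kcal/mol in free energy (low modes after Grimme, 1 M) above the reactant at its lowest located minimum at ωB97M-V/def2-TZVP//B3LYP-D3(BJ)/def2-SVP in the gas phase.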